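The bonds to be made and broken are read off the atom labels of `C[C:5](C)=[CH:7]N[C:4](=O)[NH2:1]>>C[C:5](C)([CH:7]1N[C:4]1=O)[NH2:1]`. In this step, as in every member of its class, a carbon-carbon bond forms, a carbon-nitrogen bond forms, a carbon-nitrogen bond breaks and a carbon-carbon double bond becomes a single bond; the members are steps that start from one molecule, all from two public data sets and recomputed here. The sorting looks at the changing bonds and at which of them share an atom, at nothing beyond in the molecule; the members hold up to 10 non-hydrogen atoms. The reactant is a urea in which one nitrogen carries an alkenyl group. Its carbonyl carbon, C4, bears the oxygen, the amino nitrogen N1 and the unlabelled nitrogen, which links C4 to the alkene carbon C7. C7 carries one hydrogen and is double-bonded to C5, and C5 bears two methyl groups. The new bond C4-C7 joins the carbonyl carbon to the alkene carbon that bears the unlabelled nitrogen. The new bond C5-N1 joins the amino nitrogen to the alkene carbon that bears the methyl groups. C4-N1 breaks, and C5-C7 drops to a single bond. At the saddle point the reacting atoms C4, C5, C7 and N1 form a ring of four atoms. The product holds a three-membered ring of C4, C7 and the unlabelled nitrogen, an aziridinone with its carbonyl group at C4. C5 now bears N1 as an amino group, beside its two methyl groups and C7. C7 now bears C4, C5, the ring nitrogen and one hydrogen. Both barriers count from the minimum at the reactant end of the path, at B3LYP-D3(BJ)/def2-SVP in the gas phase, with geometries and harmonic frequencies of that level; in this class one molecule passes through the saddle point. No vibration is ever at rest; what all of them keep at absolute zero is the zero-point energy, and its change enters the barrier. This step's barrier is 87.1 kcal/mol in electronic energy and 85.5 kcal/mol with zero-point energy: a correction of -1.6 kcal/mol. Among 180 steps of this class the correction runs from -3.8 kcal/mol to -1.2 kcal/mol in four cases of five, with -2.0 kcal/mol as its median; the step told here lies inside that range. Taking 2.0 kcal/mol off the electronic barrier of each of these steps gave the one with zero-point energy to within 1.8 kcal/mol in at least four cases in five: the margin to keep. 87.1 kcal/mol less 2.0 kcal/mol leaves 85.1 kcal/mol; computed: 85.5 kcal/mol; the gap, 0.4 kcal/mol, lies inside the margin.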